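Pair study, one group changed. The reaction as drawn, trifluoromethyl member: `O=c1o[cH:3][cH:9][c:1](C(F)(F)F)[cH:8]1.FC(F)(F)[C:4]#[CH:2]>>O=C1O[C@H:3]2[CH:9]=[C:1](C(F)(F)F)[C@@H:8]1[C:4](C(F)(F)F)=[CH:2]2`. The ring `O=c1[cH:8][c:1](C(F)(F)F)[cH:9][cH:3]o1` is the same in both members. It carries a trifluoromethyl group on C1, and C1 is bonded to C8, a ring carbon that gains a bond. The other such ring carbon is C3, which is bonded to the ring oxygen, while C8 is bonded to the carbonyl carbon. The alkyne is `[CH:2]#[C:4]C(F)(F)F` in one member and `[CH:4]#[CH:2]` in the other. Two bonds form, C8-C4 and C3-C2. The change sits directly on C4, an alkyne carbon that gains a bond: a trifluoromethyl group or a hydrogen. C2 carries a hydrogen in both members.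

From the structures one would expect the ring to be electron-poor, with the lactone carbonyl and the group on C1 both pulling density out of it. The forecaster reasoned that the unsubstituted alkyne would be a weak partner with no polarizing group. It reasoned that a trifluoromethyl group on C4 would lower the alkyne's empty orbital and polarize the triple bond in a way that would suit the two ring ends, though it was probably mistaken about that match, since the alkyne's electrophilic end, C2, bonds to the more electron-poor ring end, C3. The forecaster expected a cost as well, since the substituted alkyne would have to bend its group out of the way. The forecaster judged that the electronic gain should outweigh that cost, but that the electron-poor ring should keep the margin small. The forecaster concluded that the trifluoromethyl member should have the lower barrier.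

The level is ωB97M-V/def2-TZVP//B3LYP-D3(BJ)/def2-SVP in the gas phase and the energies are given in electronic energy, unless something else is named; a barrier is counted from the separated molecules. The blind forecast that the trifluoromethyl member would have the lower barrier holds: the barrier in electronic energy above the separated molecules at ωB97M-V/def2-TZVP//B3LYP-D3(BJ)/def2-SVP in the gas phase for the hydrogen member, 21.8 kcal/mol, is higher than that for the trifluoromethyl member, 20.0 kcal/mol. As for the gap, the blind forecast of 2.0 kcal/mol for the gap by which the trifluoromethyl member would lie below the other, both barriers taken in electronic energy above the separated molecules at ωB97M-V/def2-TZVP//B3LYP-D3(BJ)/def2-SVP in the gas phase, came out 0.2 kcal/mol too large, which counts as a hit. Side by side, the barrier in electronic energy above the separated molecules at ωB97M-V/def2-TZVP//B3LYP-D3(BJ)/def2-SVP in the gas phase of the trifluoromethyl member lies 1.8 kcal/mol below that of the hydrogen member.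

Now the two transition states. The bond orders are of Wiberg's kind, in the IAO basis, at B3LYP-D3(BJ)/def2-SVP. The varied group sits on C4. The bond to open with is C8-C4, taken along with the progress of both new bonds: the two members are about the same in the C8-C4 distance, the share of its change in bond order that C8-C4 has made and the share of its change in bond order that C3-C2 has made, all at the transition state. The other new bond is C3-C2, at the alkyne carbon that carries a hydrogen in both members: C3-C2 at the transition state of the hydrogen member, 2.22 Å, is shorter than that bond at the transition state of the trifluoromethyl member, 2.26 Å.

Each member on its own now. Within the hydrogen member, C8-C4 at the transition state of the hydrogen member, 2.25 Å, and C3-C2, 2.22 Å, are about the same, and at the transition state of the hydrogen member, C3-C2 and C8-C4 are about equally far along. Turning to the trifluoromethyl member, C8-C4 at the transition state of the trifluoromethyl member, 2.24 Å, and C3-C2, 2.26 Å, are about the same, and C3-C2 and C8-C4 are about equally far along at the transition state of the trifluoromethyl member. On the place along the path, the transition state is early in both members.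

Where the step ends: the reaction energy in electronic energy between the separate, relaxed molecules of the two sides at ωB97M-V/def2-TZVP//B3LYP-D3(BJ)/def2-SVP in the gas phase for the trifluoromethyl member, -46.7 kcal/mol, is lower than that for the hydrogen member, -41.7 kcal/mol. One more look at the two barriers: the barrier in electronic energy above the separated molecules at B3LYP-D3(BJ)/def2-SVP in the gas phase for the trifluoromethyl member, 15.2 kcal/mol, is lower than that for the hydrogen member, 17.7 kcal/mol.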